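The question is which bonds change, and between which atoms, in the step `C[C:2](=O)[N:8](O)[C:9](O)=[O:6]>>C[C:2](=O)[O:6]/[C:9](O)=[N:8]/O`. In the reactant `C[C:2](=O)[N:8](O)[C:9](O)=[O:6]` the nitrogen N8 carries three groups: a hydroxy group, the acetyl group through its carbonyl carbon C2, and the carboxyl group through its carbon C9. C9 bears a hydroxy group and the doubly bonded oxygen O6, and C2 bears a methyl group and its own carbonyl oxygen. In this step a carbon-oxygen bond forms, a carbon-nitrogen bond breaks, a carbon-nitrogen single bond becomes a double bond and a carbon-oxygen double bond becomes a single bond; the steps of its class, steps that start from one molecule, taken from two public data sets and computed anew, all share this pattern of bonds between the same elements. The sorting looks at the changing bonds and at which of them share an atom, at nothing beyond in the molecule; the members hold up to 10 non-hydrogen atoms.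

The four reacting atoms lie in one chain as drawn: C2, N8, C9, O6, with C2 and O6 at its two ends, three bonds apart. C2-O6 forms between those ends, and N8-C2 breaks. C9-O6 drops to a single bond, and N8-C9 rises to a double bond. The reacting atoms form a ring of four atoms at the saddle point: C2, N8, C9 and O6. In the product `C[C:2](=O)[O:6]/[C:9](O)=[N:8]/O`, O6 links the acetyl carbon C2 to C9, C9 also bears its hydroxy group, and N8, doubly bonded to C9, has the hydroxy group as its one other neighbour.

In this class one molecule passes through the saddle point; level, geometries and harmonic frequencies: B3LYP-D3(BJ)/def2-SVP; an ideal gas, 298.15 K, 1 atm; barriers count from the minimum at the reactant end of the path. From electronic to Gibbs free energy a barrier adds three changes: zero-point energy, thermal enthalpy, and entropy times minus the temperature. In electronic energy the barrier is 35.1 kcal/mol, in free energy 34.7 kcal/mol: this step's correction comes to -0.4 kcal/mol. Counted over 111 of the class's steps, the correction has a median of -2.3 kcal/mol; the middle four fifths reach from -3.1 kcal/mol to -1.1 kcal/mol; the step told here lies over that range. An estimate for a further step of the class: its electronic barrier with 2.3 kcal/mol taken off, give or take 1.2 kcal/mol; at least four counted steps in five bear that out. Applied here the rule yields 32.8 kcal/mol, the calculation 34.7 kcal/mol; that leaves 1.9 kcal/mol, which is outside the margin.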